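A: Which bonds change in `[CH:9](CN(c1[c:3]cc(c(c1Cl)Cl)F)C(Nc1sc(C(C)(C)C)cc1C(=O)N1CCC(NCC1)=O)=O)=[CH2:6]>>[CH2:6]1[CH:9]CN(C(Nc2c(C(=O)N3CCNC(CC3)=O)cc(C(C)(C)C)s2)=O)c2[c:3]1cc(F)c(Cl)c2Cl`? C6-C3 forms, and C6-C9 drops to a single bond. No bond is drawn as breaking.

A: Read left to right, the step is a six-membered ring closure by an aryl radical onto an allyl group.

B: What sits on the reacting atoms?

A: C3 is a ring carbon of the aryl group and carries the unpaired electron. One of its ring neighbours bears the urea nitrogen, and the other bears a hydrogen. The two chlorines and the fluorine sit on the remaining ring carbons. C6 is the terminal methylene of the allyl group. C9 is the inner alkene carbon, joined through a methylene to that same nitrogen.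

B: Where is the unpaired electron in the product?

A: On C9, which is drawn as the radical centre. C6 is now a methylene between C9 and C3.

B: How long is C6-C9 on the reactant side?

A: The computed structure has C6-C9 at 1.32 Å in the path's first minimum.

B: And at the transition state, how far apart are C6 and C3, and what is C6-C9 there?

A: The computation yields a C6-C3 separation of 2.35 Å in the transition structure and a C6-C9 distance of 1.34 Å at the saddle point.

B: What about the same two bonds on the product side?

A: There the structure shows a C6-C3 length of 1.51 Å at the path's product end and a C6-C9 distance of 1.49 Å at the path's product end.

B: How high is the barrier to making C6-C3?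

A: For the energies, the scale is gas-phase free energy (298 K and 1 atm, low modes after Grimme), from the path's first minimum. The neural network potential OrbMol v2 provided the energies and structures. The step has a 4.1 kcal/mol barrier. The path was traced from a single starting conformer.

B: And where does the step finish?

A: It comes with a reaction energy of -38.8 kcal/mol, between the minima at either end. The potential aims to copy ωB97M-V in def2-TZVPD.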